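Let us take this case from the side of somebody who had only drawings. What could the forecaster see? The reactant `C[CH2:8][CH2:5][C@:9](C)(N)[OH:4]`, the two products `C[C:9](N)=[CH2:5]` and `C[CH2:8][OH:4]`, and the list of bonds that change. What could it not see? Any number of the calculation.

Read the drawings yourself. In the reactant, C9 carries a methyl group, an amino group, the hydroxyl oxygen O4 and the carbon C5, and C5 is bonded to C8. In the products, O4 sits on C8, and C9 and C5 share a double bond. So C8-O4 forms, C5-C8 breaks, C9-O4 breaks, and C9-C5 rises to a double bond. The four reacting atoms O4, C9, C5 and C8 make a ring of four at the transition state.

How did the forecaster get from there to a barrier? The forecaster reasoned that the amino group would feed its lone pair toward C9 as the oxygen leaves. It thought that this help should keep the cost of cleaving a plain carbon-carbon bond from being prohibitive. The forecaster argued that the small ring would have awkward angles, and that two sigma bonds would be given up for one sigma bond and one pi bond. From that balance it expected a barrier that is high but softened by the amino group.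

And the look of the transition state? The forecaster pictured a central one, and it expected both breaking bonds to be stretched to about the same extent.

Now the calculation, geometry before anything else. The saddle point shows lengths of 2.15 Å for C8-O4 and 2.27 Å for C5-C8 and 2.29 Å for C9-O4 at the transition state. To say how much bonding remains you need a convention: charges are IAO charges and bond orders are Wiberg bond orders in the IAO basis, at B3LYP-D3(BJ)/def2-SVP on the data set's geometries. With that convention the calculation gives C5-C8 with a bond order of 0.43 at the transition state and C9-O4 with a bond order of 0.19. For the other two bonds of the ring it gives C8-O4 with a bond order of 0.42 and C9-C5 with a bond order of 1.41. How far has each bond come? On the two breaking bonds: C5-C8 stands at 58% of its change in bond order, and C9-O4 stands at 80% of its change in bond order. On the forming bond: C8-O4 stands at 43% of its change in bond order. Over all three, the three forming and breaking bonds have made 60% of their change in bond order on average. Where does the charge sit? The calculation puts a charge of -0.79 e on O4 and a charge of 0.27 e on C9.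

Next you need energies, and a convention for them: unless something else is named, an energy here is an electronic energy at B3LYP-D3/TZVP in the gas phase, and a barrier is counted from the reactant as the data set optimised it on its own. The energies are the RGD1 data set's own, at B3LYP-D3/TZVP; the set assigned the saddle point to this reaction with a trained classifier and reports no path followed from it at a DFT level; bond orders and charges are ours, at B3LYP-D3(BJ)/def2-SVP on the data set's geometries. For the forward step the calculation gives a 101.7 kcal/mol barrier in electronic energy at B3LYP-D3/TZVP in the gas phase (above the reactant as the data set optimised it on its own). Between the two sides it gives a reaction energy of 22.2 kcal/mol in electronic energy at B3LYP-D3/TZVP in the gas phase (between the molecules of the two sides, each as the data set optimised it on its own). For the way back it gives a reverse barrier in electronic energy at B3LYP-D3/TZVP in the gas phase (above the separate products, each as the data set optimised it on its own) that comes to 79.5 kcal/mol.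

Now the verdicts, item by item. On the height: the blind forecast of 58.0 kcal/mol for the barrier in electronic energy at B3LYP-D3/TZVP in the gas phase (above the reactant as the data set optimised it on its own) was 43.7 kcal/mol too low. On the carbon-carbon bond that breaks: the blind forecast of 2.15 Å for C5-C8 at the transition state was 0.12 Å too short, which counts as a hit. On the carbon-oxygen bond that breaks: the forecast of 2.00 Å for C9-O4 was 0.29 Å too short. On the position of the saddle point: the blind forecast that the transition state would be central does not hold: this is a late transition state.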